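What sits on the reacting atoms? In `C[Si](C)(C)[c:8]1o[cH:6][cH:9][cH:3]1` a trimethylsilyl group stands on C8, beside the ring oxygen, and C6 on the other side of that oxygen carries a hydrogen. In `FC[CH:1]=[O:4]` a fluoromethyl group stands on C1, the carbonyl carbon, and O4 is the carbonyl oxygen. Drawn whole, the step is `C[Si](C)(C)[c:8]1o[cH:6][cH:9][cH:3]1.FC[CH:1]=[O:4]>>C[Si](C)(C)[C@@:8]12O[C@@H:6]([CH:9]=[CH:3]1)[O:4][C@@H:1]2CF`. The step drawn here, read from left to right, is a hetero-Diels-Alder reaction of a diene with a heterodienophile. C8-C1 and C6-O4 are the two new bonds, C1-O4 drops to a single bond, and C3-C9 rises to a double bond. At the transition state the reacting atoms form a ring of six atoms, and its shape is exo.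

What has to be known before anyone quotes the height of that saddle point? Which kind of energy is meant, and from which zero is it counted? The setting, unless another is named: electronic energy, ωB97M-V/def2-TZVP//B3LYP-D3(BJ)/def2-SVP, the gas phase, with a barrier measured from the separated molecules. On that convention the calculation arrives at a barrier of 22.6 kcal/mol in electronic energy above the separated molecules at ωB97M-V/def2-TZVP//B3LYP-D3(BJ)/def2-SVP in the gas phase. Is that the number to carry forward? Each further term needs its own look.

With zero-point energy included, the figure is a barrier of 25.0 kcal/mol in electronic energy with zero-point energy above the separated molecules at ωB97M-V/def2-TZVP//B3LYP-D3(BJ)/def2-SVP in the gas phase. In enthalpy the saddle point stands at a barrier of 23.8 kcal/mol in enthalpy above the separated molecules at ωB97M-V/def2-TZVP//B3LYP-D3(BJ)/def2-SVP in the gas phase. What of free energy? Here the computed value is a barrier of 39.8 kcal/mol in free energy (harmonic, 1 atm) above the separated molecules at ωB97M-V/def2-TZVP//B3LYP-D3(BJ)/def2-SVP in the gas phase. How are the low modes handled? Treating them after Grimme yields a barrier of 39.5 kcal/mol in free energy (low modes after Grimme, 1 atm) above the separated molecules at ωB97M-V/def2-TZVP//B3LYP-D3(BJ)/def2-SVP in the gas phase. A standard state says at what concentration each species is taken to stand when its free energy is quoted, and for a dissolved species the usual reference is a fixed molarity. The molar standard state brings a barrier of 38.0 kcal/mol in free energy (harmonic, 1 M) above the separated molecules at ωB97M-V/def2-TZVP//B3LYP-D3(BJ)/def2-SVP in the gas phase. Both treatments at once lead to a barrier of 37.6 kcal/mol in free energy (low modes after Grimme, 1 M) above the separated molecules at ωB97M-V/def2-TZVP//B3LYP-D3(BJ)/def2-SVP in the gas phase.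

Has the zero been questioned yet? Every number so far counts from the separated molecules. The two partners offer a second place to start, and from there the calculation reaches a barrier of 27.6 kcal/mol in electronic energy above the complex of the two partners at ωB97M-V/def2-TZVP//B3LYP-D3(BJ)/def2-SVP in the gas phase. In free energy the same complex serves as the zero for a barrier of 32.3 kcal/mol in free energy (harmonic, 1 atm) above the complex of the two partners at ωB97M-V/def2-TZVP//B3LYP-D3(BJ)/def2-SVP in the gas phase. How far apart do the two zeros lie? Counted from the complex of the two partners the barrier in electronic energy at B3LYP-D3(BJ)/def2-SVP in the gas phase is 9.0 kcal/mol higher than counted from the separated molecules. Keep basis-set superposition in mind: with a double-zeta basis, partners that sit close use each other's basis functions, so the complex and the saddle point both come out a few kcal/mol too low relative to the separated molecules.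

Where does the step lead? The path ends with a reaction energy of 11.5 kcal/mol in electronic energy between the minima at the two ends of the path at B3LYP-D3(BJ)/def2-SVP in the gas phase. The step carries a reaction energy of 5.6 kcal/mol in electronic energy between the minima at the two ends of the path at ωB97M-V/def2-TZVP//B3LYP-D3(BJ)/def2-SVP in the gas phase.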